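Let us look at `CC(C)C[C@@H]1C[C@@H:6]2[CH:3]=[N:8][C@H:1]1[N:9]=[N:2]2` as drawn. C1 and C6 are the two bridgeheads of a bicyclic skeleton, and three bridges link them: N9 and N2 with a double bond between them, C3 and N8 with a double bond between them, and a pair of carbons made up of a methylene group and the carbon that bears the isobutyl group. C1 carries N9 and N8, and its third ring neighbour is that substituted carbon. C6 carries N2 and C3, and its third ring neighbour is the methylene group. So the isobutyl group stands next to C1, and the methylene group stands next to C6.

The step removes the nitrogen bridge. C6-N2 breaks, N9-C1 breaks, and `[N:2]#[N:9]` leaves, with N2-N9 as a triple bond. In the ring that stays, C6-C3 rises to a double bond, C1-N8 rises to a double bond, and N8-C3 drops to a single bond, which gives `CC(C)C[C@H]1C=NC=CC1`.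

How high is the saddle point between these structures? From which minimum do we count that height? And how does the number respond to the level of theory?

We fix our terms here: what follows is electronic energy at ωB97M-V/def2-TZVP on geometries from B3LYP-D3(BJ)/def2-SVP in the gas phase wherever nothing else is named, with each barrier counted from the reactant at its lowest located minimum. On that convention, the saddle point stands at a barrier of 11.8 kcal/mol in electronic energy above the reactant at its lowest located minimum at ωB97M-V/def2-TZVP//B3LYP-D3(BJ)/def2-SVP in the gas phase.

Now the starting point. One molecule enters this step, and the path has a minimum of its own at the reactant end. Counted from there, the calculation has a barrier of 11.5 kcal/mol in electronic energy above the minimum at the reactant end of the path at ωB97M-V/def2-TZVP//B3LYP-D3(BJ)/def2-SVP in the gas phase.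

Next we keep the structures as they are and change the level of theory. Side by side, the barrier in electronic energy above the reactant at its lowest located minimum in the gas phase, always with the saddle point and the minima on both sides as optimised at B3LYP-D3(BJ)/def2-SVP, comes to 8.2 kcal/mol at B3LYP-D3(BJ)/def2-SVP, 10.6 kcal/mol at M06-2X/def2-TZVP, 10.9 kcal/mol at PBE0-D3(BJ)/def2-TZVP, 13.3 kcal/mol at ωB97X-D/def2-SVP and 11.8 kcal/mol at ωB97M-V/def2-TZVP.

We then set each of the other levels against the one that supplied the geometries. To begin, in electronic energy in the gas phase, the change from B3LYP-D3(BJ)/def2-SVP to M06-2X/def2-TZVP//B3LYP-D3(BJ)/def2-SVP raises the barrier, counted from the reactant at its lowest located minimum, by 2.4 kcal/mol. Next, in electronic energy in the gas phase, the change from B3LYP-D3(BJ)/def2-SVP to PBE0-D3(BJ)/def2-TZVP//B3LYP-D3(BJ)/def2-SVP raises the barrier, counted from the reactant at its lowest located minimum, by 2.7 kcal/mol. And for the remaining comparison, in electronic energy in the gas phase, the change from B3LYP-D3(BJ)/def2-SVP to ωB97X-D/def2-SVP//B3LYP-D3(BJ)/def2-SVP raises the barrier, counted from the reactant at its lowest located minimum, by 5.1 kcal/mol.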